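I begin where the forecaster began. The forecaster thought of a four-electron ring closure across a six-membered ring. I check that against the drawing. The reactant is `CC1=C(C)N=COC1`, with labels `C[C:4]1=[C:1](C)CO[CH:6]=[N:5]1`. The conjugated unit runs from C1 through C4 and N5 to C6. A methylene carbon and the ring oxygen tie C1 back to C6. The product is `C[C:4]1=[N:5][CH:6]2OC[C:1]21C`.

I list the changes that the drawings show. C1-C6 forms. C4-C1 drops to a single bond. C4-N5 rises to a double bond. C6-N5 drops to a single bond. The four reacting atoms make a ring of four at the transition state. The product has a four-membered ring fused to a second four-membered ring. C1 ends up quaternary.

Now the forecaster's reasoning. The forecaster reasoned that the two-atom tether would force the termini to close in the sense that four electrons do not like. It reasoned that the two fused small rings should make the product costly in energy. The barrier was expected to consist of that reaction energy plus an additional hump on top. The forecaster argued that C6 next to nitrogen would take the electrophilic role and that C1 would take the nucleophilic one, which should help somewhat. The forecaster concluded that a product of such high energy should give a late transition state. It expected the C1-C6 distance to be short already at that point.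

I move on to the calculation. How does the path run? The path runs in one stage. For the geometry, the calculation gives C1-C6 measuring 2.08 Å at the transition state, against C1-C6 measuring 1.55 Å at the product end of the path.

I want bond orders and charges next, and they need a definition: by bond order is meant the Wiberg bond order in the IAO basis, by charge the IAO charge, at B3LYP-D3(BJ)/def2-SVP. The calculation gives a bond order of 0.40 for C1-C6 at the transition state, and C1-C6 stands at 37% of its change in bond order. Around the rest of the unit it gives a bond order of 1.27 for C4-C1, a bond order of 1.47 for C4-N5 and a bond order of 1.26 for C6-N5.

What about the polar picture? The calculation gives C1 with a charge of -0.05 e at the reactant end of the path and C6 with a charge of 0.22 e. At the saddle point it gives C1 with a charge of -0.16 e at the transition state and C6 with a charge of 0.32 e.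

Now I need energies, and a convention goes with them: what follows is electronic energy at M06-2X/def2-TZVP on geometries from B3LYP-D3(BJ)/def2-SVP in the gas phase wherever nothing else is named, with each barrier counted from the minimum at the reactant end of the path. The calculation gives a reaction energy of 35.5 kcal/mol in electronic energy between the minima at the two ends of the path at M06-2X/def2-TZVP//B3LYP-D3(BJ)/def2-SVP in the gas phase. For the climb it gives a barrier of 64.9 kcal/mol in electronic energy above the minimum at the reactant end of the path at M06-2X/def2-TZVP//B3LYP-D3(BJ)/def2-SVP in the gas phase.

I go through the items one at a time. On the C1-C6 distance: the blind forecast of 2.05 Å for C1-C6 at the transition state came out 0.03 Å too short, which counts as a hit. On the position of the saddle point: the blind forecast that the transition state would be late does not hold: the saddle point is early. On the barrier: the blind forecast of 52.0 kcal/mol for the barrier in electronic energy above the minimum at the reactant end of the path at M06-2X/def2-TZVP//B3LYP-D3(BJ)/def2-SVP in the gas phase came out 12.9 kcal/mol too low.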